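Groups on and next to the reacting atoms, straight off the drawing of `COC(=O)O[C:7]1=[CH:6][C@H:1](C)[O:9][C:8](=O)[CH2:5]1>>COC(=O)O[C:7](/[CH:6]=[CH:1]\C)=[CH2:5].O=[C:8]=[O:9]`. The step drawn here, read from left to right, is a retro-hetero-Diels-Alder loss of carbon dioxide from a 3,6-dihydro-2-pyranone to a diene. C1 carries a methyl group and one hydrogen, is drawn as a stereocentre and is bound to the ring oxygen O9. C8 carries a carbonyl oxygen besides O9, so C8 and O9 are the ester unit of the ring. C5 is a methylene carbon between C8 and C7. C7 carries an oxygen of the methyl carbonate group, and C6, its partner in the one ring double bond, carries one hydrogen.

The reactant is a single molecule with a six-membered ring, which runs C7, C6, C1, O9, C8, C5 and back to C7. The methyl carbonate group stands outside the ring, and its atoms carry no labels. It stays on C7 throughout the step as drawn, and the carbonyl oxygen stays on C8.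

Two bonds break: C5-C8 and C1-O9. That opens the ring and takes C8 away with both its oxygens. The other four changes are changes of order between atoms that are already neighbours. C5-C7 rises to a double bond. C6-C1 rises to a double bond. O9-C8 rises to a double bond. C7-C6 drops to a single bond.

Two molecules come out. One is carbon dioxide, with C8 between O9 and the carbonyl oxygen. The other is an open-chain diene: C5 is now a terminal methylene on C7, and the new double bond C6-C1 is drawn cis, with the methyl group on C1 and C7 on C6 on the same side. C1 is no longer a stereocentre.

In this class one molecule passes through the saddle point; level, geometries and harmonic frequencies: B3LYP-D3(BJ)/def2-SVP, gas phase; both barriers count from the reactant at its lowest located minimum. Vibrations keep half a quantum each even at absolute zero: the zero-point energy; its change on the way to the saddle point goes into the barrier. 40.9 kcal/mol in electronic energy, 38.4 kcal/mol with zero-point energy: a correction of -2.5 kcal/mol. Over 491 counted reactions of the class: a median of -2.5 kcal/mol, -2.8 kcal/mol to -2.1 kcal/mol for four in five. A margin of 0.4 kcal/mol around the electronic barrier less 2.5 kcal/mol took in at least four in five of these reactions: keep it for a further reaction. Here: 38.4 kcal/mol with the median correction, 38.4 kcal/mol by the calculation: 0.0 kcal/mol apart, inside the margin.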